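The reactant `C/[C:5](O)=[C:6](N)\[N:4]=[C:7](/N)O` is an open chain in which four labelled atoms follow one another: C5, C6, N4 and C7. C5 carries a methyl group and a hydroxyl group and is drawn with a double bond to C6. C6 bears an amino group and is drawn with a single bond to N4. N4 has no substituent beyond its two carbon neighbours and is drawn with a double bond to C7, which carries an amino group and a hydroxyl group of its own. Both ends of the chain are thus carbon atoms bound to oxygen, and both inner positions are tied to nitrogen in one way or another.

In the product `C[C:5]1(O)[C:7](N)(O)[N:4]=[C:6]1N` the two ends are joined, so a ring of four atoms closes. C7-C5 forms as a new single bond. C6-C5 drops to a single bond. C6-N4 rises to a double bond. C7-N4 drops to a single bond. C5 and C7 each end with four single bonds, keeping the groups that they had in the chain, and the transition state contains the same ring of four reacting atoms.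

The drawn structures leave several things open. How long is the gap between the chain ends where the bond changes set in, and what is the energy there? Where on the path does the transition state lie? How high is the barrier? What remains to be done on C7-C5 on the product side of the summit?

Two conventions are needed for the answers. For the bonding, the bond orders are of Wiberg's kind, in the IAO basis. For the energies, what follows is electronic energy at B3LYP-D3(BJ)/def2-SVP in the gas phase wherever nothing else is named, with each barrier counted from the minimum at the reactant end of the path.

The thing to look at near the start of the stretch is the distance between the two chain ends. The calculation gives the following for the molecule there: 3% into the stretch of the path in which the bonds change, the electronic energy at B3LYP-D3(BJ)/def2-SVP in the gas phase stands at 27.8 kcal/mol above the minimum at the reactant end of the path; C7-C5 is 2.54 Å long (bond order 0.08).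

The next matter is the position of the summit. According to the calculation, the transition state comes at 38% of the stretch of the path in which the bonds change. In terms of the bonds, judged by how far the bond changes have come, the transition state is central. The new bond itself can be placed on the same scale, and the calculation finds that C7-C5 reaches half of its change at 44% of the stretch of the path in which the bonds change. As for the form of the profile, the path runs in one stage.

The height of the summit is the quantity that remains. The calculation gives a barrier of 36.7 kcal/mol in electronic energy above the minimum at the reactant end of the path at B3LYP-D3(BJ)/def2-SVP in the gas phase. An energy evaluated on the same geometries with the second method yields a barrier of 35.8 kcal/mol in electronic energy above the minimum at the reactant end of the path at ωB97M-V/def2-TZVP//B3LYP-D3(BJ)/def2-SVP in the gas phase.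

Beyond the summit the point of interest is again the link between C5 and C7, now within a ring that is closing. On the product side, 76% into the stretch of the path in which the bonds change, the electronic energy at B3LYP-D3(BJ)/def2-SVP in the gas phase stands at 25.8 kcal/mol above the minimum at the reactant end of the path; C7-C5 is 1.80 Å long (bond order 0.75).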